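The 3-nitrophenyl member: `C[C:6](=O)[O:3]/[CH:9]=[CH:1]\[CH:7]=[N:5]\c1cccc([N+](=O)[O-])c1>>C[C:6](=O)[N:5](c1cccc([N+](=O)[O-])c1)/[CH:7]=[CH:1]\[CH:9]=[O:3]`

The benzyl member: `C[C:6](=O)[O:3]/[CH:9]=[CH:1]\[CH:7]=[N:5]\Cc1ccccc1>>C[C:6](=O)[N:5](Cc1ccccc1)/[CH:7]=[CH:1]\[CH:9]=[O:3]`

Taken from left to right as drawn, the one reaction is a 1,5-shift of an acyl group from oxygen to nitrogen and so is the other.

The group on N5 is the single change from one member to the other: a 3-nitrophenyl ring in the 3-nitrophenyl member, a benzyl group in the benzyl member. On the left-hand side, each member has an acetyl group on O3 of an open chain that runs O3, C9, C1, C7, N5, with a carbon-carbon double bond between C9 and C1 and an imine double bond between C7 and N5. On the right-hand side, the acetyl group stands on N5, which makes that nitrogen part of an amide, and the chain ends in an aldehyde at C9. In both reactions N5-C6 forms and O3-C6 breaks. C7-C1 rises to a double bond, and so does C9-O3. N5-C7 drops to a single bond, and so does C1-C9. The changed group sits on N5 on both sides, and N5 is one of the atoms whose bonds change. In the 3-nitrophenyl member, a ring carbon is bonded directly to N5, and the nitro group stands on the ring carbon two bonds from it. In the benzyl member, a methylene carbon is bonded to N5, and the phenyl ring is attached to that methylene carbon.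

What is compared throughout is the electronic reaction energy in the gas phase; reactants and products keep the structures optimised at B3LYP-D3(BJ)/def2-SVP, at whichever level their energy is computed; reaction energies are ranked with their signs, the more negative being the lower, and not ranked at 1.0 kcal/mol or less apart; either member's reaction energy is a difference between the reactant and the product, each at its lowest located minimum: right-hand side less left-hand side.

At B3LYP/def2-SVP the 3-nitrophenyl member shows a reaction energy of 3.3 kcal/mol, the benzyl member one of -2.1 kcal/mol; the difference comes to 5.4 kcal/mol, and the lower value belongs to the benzyl member.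

The reaction energies at B3LYP-D3(BJ)/def2-SVP are -2.3 kcal/mol (the 3-nitrophenyl member) and -8.5 kcal/mol (the benzyl member): the benzyl member is lower in reaction energy by 6.2 kcal/mol.

The benzyl member's reaction energy less the 3-nitrophenyl member's equals the energy of an exchange on paper, in which the benzyl member's reaction runs forwards and the 3-nitrophenyl member's backwards.

From B3LYP/def2-SVP to B3LYP-D3(BJ)/def2-SVP, -5.6 kcal/mol is the shift of the 3-nitrophenyl member's reaction energy and -6.4 kcal/mol that of the benzyl member's; that takes the difference from -5.4 kcal/mol to -6.2 kcal/mol: a change of 0.8 kcal/mol.

Within the class (170 counted pairs from 149 reactions), the median shift of a reaction energy is 2.9 kcal/mol in size, the median change of a difference 0.6 kcal/mol; eight in ten differences change by 2.2 kcal/mol or less; ranking is possible at B3LYP/def2-SVP for 112 pairs: at B3LYP-D3(BJ)/def2-SVP the ranking comes out the same in 101, opposite in none, too close to call in 11; this pair is part of that count.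

On a further pair from this class, no correction is applied: the difference at B3LYP/def2-SVP is taken over at B3LYP-D3(BJ)/def2-SVP, and eight times out of ten that misses by 2.2 kcal/mol or less; in 101 of the 112 ranked pairs the lower member stays the same; for a single reaction energy the median shift is 2.9 kcal/mol, two times the difference's 0.6 kcal/mol or more; whether either level is right in itself, these counts do not say.

This pair's own difference changes by 0.8 kcal/mol between the two settings, within the rule's 2.2 kcal/mol; and the benzyl member keeps the lower reaction energy from B3LYP/def2-SVP to B3LYP-D3(BJ)/def2-SVP.

How often such an estimate holds was counted on some computed cases of the class; for further cases it may hold less often.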